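`C[C:6](C)=[O+:2][O-:9].N#Cc1cccc(C[OH:3])c1>>C[C:6](C)([O:2][OH:9])[O:3]Cc1cccc(C#N)c1`

`C[C:6](C)=[O+:2][O-:9].C1COC(C[OH:3])O1>>C[C:6](C)([O:2][OH:9])[O:3]CC1OCCO1`

One class holds both reactions shown: taken from left to right as drawn, either one is an addition of the O-H bond of a single water or alcohol molecule across a carbonyl oxide, computed in the gas phase.

One group separates the two reactions: the 3-cyanophenyl member, drawn first, has a benzene ring with a cyano group meta to the ring's methylene substituent, and the 1,3-dioxolan-2-yl member, drawn second, has a saturated five-membered ring with two oxygen atoms in it. That ring is bonded through the carbon between its two oxygen atoms.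

The left-hand side of each reaction holds two molecules: the carbonyl oxide, with C6 doubly bonded to O2, a positive charge on O2 and a negative charge on O9, and the alcohol, whose oxygen O3 bears H3. The right-hand side holds one neutral molecule. Two new bonds stand there, C6-O3 and O9-H3; O3-H3 is lost, and C6-O2 drops to a single bond. C6 now carries O3 and a hydroperoxy group made up of O2, O9 and H3.

The changed group holds none of these atoms. On the left-hand side it is bonded to the methylene carbon of the alcohol, and one atom, that methylene carbon, stands between the group and O3. On the right-hand side the same carbon is still its neighbour, and two atoms, the methylene carbon and O3, stand between the group and C6.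

Either member's reaction energy is a difference between the separate, relaxed molecules of the two sides: right-hand side less left-hand side; which member has the lower, that is the more negative, reaction energy is said only for differences above 1.0 kcal/mol; gas phase and electronic energy are common to the four reaction energies; structures are not part of the comparison: reactants and products are those optimised at B3LYP-D3(BJ)/def2-SVP for both levels.

The 3-cyanophenyl member's reaction energy at B3LYP-D3(BJ)/def2-SVP amounts to -43.8 kcal/mol, the 1,3-dioxolan-2-yl member's to -47.7 kcal/mol; the two differ by 3.9 kcal/mol, with the 1,3-dioxolan-2-yl member the lower.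

The reaction energies at ωB97M-V/def2-TZVP are -43.6 kcal/mol (the 3-cyanophenyl member) and -46.3 kcal/mol (the 1,3-dioxolan-2-yl member); the 1,3-dioxolan-2-yl member's reaction energy is the lower of the two, by 2.7 kcal/mol.

The difference, the 1,3-dioxolan-2-yl member's reaction energy less the 3-cyanophenyl member's, is itself a reaction energy: that of a formal exchange, the 1,3-dioxolan-2-yl member's reaction run forwards and the 3-cyanophenyl member's run backwards.

The shifts from B3LYP-D3(BJ)/def2-SVP to ωB97M-V/def2-TZVP are +0.2 kcal/mol (the 3-cyanophenyl member) and +1.4 kcal/mol (the 1,3-dioxolan-2-yl member); that takes the difference from -3.9 kcal/mol to -2.7 kcal/mol: a change of 1.2 kcal/mol.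

The count for this class covers 156 pairs built from 119 reactions: the median shift of a reaction energy is 1.4 kcal/mol in size, the median change of a difference 1.1 kcal/mol; eight in ten differences change by 1.8 kcal/mol or less; ranking is possible at B3LYP-D3(BJ)/def2-SVP for 99 pairs: at ωB97M-V/def2-TZVP the ranking comes out the same in 85, opposite in 1, too close to call in 13; this pair was itself counted for the class.

Given a further pair from this class, the difference at B3LYP-D3(BJ)/def2-SVP serves as the estimate at ωB97M-V/def2-TZVP, to within 1.8 kcal/mol eight times out of ten; in 85 of the 99 ranked pairs the lower member stays the same; single reaction energies are shifted more, but less than twice as much: 1.4 kcal/mol against 1.1 kcal/mol in the median; what is measured is the change of level, not the error of either level.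

Carried over unchanged, this pair's difference would be off by 1.2 kcal/mol, within the 1.8 kcal/mol allowed; and the 1,3-dioxolan-2-yl member keeps the lower reaction energy from B3LYP-D3(BJ)/def2-SVP to ωB97M-V/def2-TZVP.

How often such an estimate holds was counted on some computed cases of the class; for further cases it may hold less often.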